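Note to self, the bonds to keep track of in `COC(=O)C[S@:8](=[O:7])[S:6][CH3:5]>>COC(=O)C[S:8][OH:7].[S:6]=[CH2:5]`: H5-O7 has to form, while H5-C5 and S6-S8 have to break. The step drawn here, read from left to right, is a syn elimination of a thiosulfinate over five centres, giving a thiocarbonyl compound and a sulfenic acid. The reactant is the thiosulfinate: S8, a stereocentre as drawn, carries the double-bonded oxygen O7, the sulfur S6, and a methylene carbon bearing the methyl ester group. S6 carries the methyl carbon C5, and H5 is one of its three hydrogens. H5 passes from C5 to O7, and S8-O7 drops to a single bond, leaving O7 as the hydroxyl oxygen on S8 of the sulfenic acid. C5-S6 rises to a double bond, and those two atoms end up as thioformaldehyde. At the saddle point, H5, C5, S6, S8 and O7 form a ring of five atoms. One level serves throughout, B3LYP-D3(BJ)/def2-SVP, and the energies are electronic; each barrier stands above the reactant at its lowest located minimum; the structures are the gas-phase ones throughout, and a solvent model is laid on them in single-point calculations. For this step a barrier of 17.7 kcal/mol in a conductor-like polarizable continuum model of acetonitrile stands beside one of 17.3 kcal/mol in the SMD (solvation model based on density) continuum model of acetonitrile, and the shift is -0.4 kcal/mol. Taking the 96 counted steps of the class together, the median shift of the barrier is -0.5 kcal/mol; eight of ten lie between -0.7 kcal/mol and -0.3 kcal/mol; this step belongs to those counted and lies within that span. For a further step that belongs to this class, its barrier in the conductor-like model of acetonitrile less 0.5 kcal/mol stands for the one in the SMD model of acetonitrile; the margin on that is 0.2 kcal/mol (so far does the span reach from its median); the margin speaks of the shift alone and leaves open whether either model is right. Carried out on this step, the rule gives 17.7 kcal/mol less 0.5 kcal/mol, that is 17.2 kcal/mol, while the SMD model of acetonitrile gives 17.3 kcal/mol, a distance of 0.1 kcal/mol, inside the margin; had nothing been taken off, 0.4 kcal/mol would lie between the two. The def2-SVP basis is too small for the bonds of oxidised sulfur. On the same geometries the more reliable ωB97M-V/def2-TZVP puts this step's gas-phase barrier 11.2 kcal/mol higher than B3LYP-D3(BJ)/def2-SVP does.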